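`O=[C:6]1[CH2:9][CH:4]=[C:5](C2CC2)[C@H:2](c2ccccc2)[O:8]1`

A phenyl group and one hydrogen sit on C2 in `O=[C:6]1[CH2:9][CH:4]=[C:5](C2CC2)[C@H:2](c2ccccc2)[O:8]1>>O=[C:6]=[O:8].c1ccc(/[CH:2]=[C:5](\C2CC2)[CH:4]=[CH2:9])cc1`, and C2 is joined to the ring oxygen O8. The neighbouring C5 carries a cyclopropyl group and is double-bonded to C4, which bears one hydrogen. C9 is a methylene group between C4 and the carbonyl carbon C6, and C6 holds the carbonyl oxygen as well as O8.

What ring is this? Counting round from C6 through C9, C4, C5 and C2 to O8 and back to C6 gives six ring atoms, and the ester group is part of the ring.

Which bonds must go for the right side to appear? That side holds two molecules: carbon dioxide and an open chain whose backbone is C2, C5, C4 and C9. Carbon dioxide takes C6, O8 and the carbonyl oxygen, so C9-C6 breaks and C2-O8 breaks. These two ring bonds stand on either side of O8-C6.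

What becomes of the other ring bonds? O8-C6 rises to a double bond, and so do C5-C2 and C9-C4, while C4-C5 drops to a single bond. Two of the six ring bonds break, and the other four change their order.

Where do the groups end up? In the product the phenyl group on C2 and the cyclopropyl group on C5 flank the double bond between these two atoms, and C9 is the open end of the diene.

No structure was relaxed in a solvent: each number there rests on single points at the gas-phase geometries and is set against the gas phase; energies are electronic, at B3LYP-D3(BJ)/def2-SVP, the barrier counted from the minimum at the reactant end of the path; 0.5 kcal/mol or less counts as about the same. The calculation gives this fragmentation a barrier of 34.2 kcal/mol in the gas phase.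

The conductor-like model lowers the barrier by 3.9 kcal/mol in acetonitrile and lowers it by 2.0 kcal/mol in toluene. SMD lowers the barrier by 2.9 kcal/mol in acetonitrile and lowers it by 1.5 kcal/mol in toluene. The two continuum models part most for acetonitrile: SMD gives a barrier 1.0 kcal/mol higher than the conductor-like model.

By charge is meant the IAO charge. The labelled atoms are the ring atoms O8, C6, C9, C4, C5 and C2 as drawn, and at them C9-C6 and C2-O8 break, O8-C6, C5-C2 and C9-C4 rise to double bonds, and C4-C5 drops to a single bond. The labelled atoms bear about as much charge, whatever its sign, at the transition state as at the reactant end of the path. In every 100 steps computed alike whose labelled atoms bear about as much charge, signs aside, at the transition state, acetonitrile in the conductor-like model lowers the barrier in 51, raises it in 16 and leaves it about the same in 33: this step belongs to the 51 with the lower barrier; in SMD acetonitrile lowers this step's barrier. With the geometries unchanged, a better level, ωB97M-V/def2-TZVP, gives this step a gas-phase barrier of 41.5 kcal/mol.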